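In `N#C[C:7]#[N+:4][O-:8].O=C1CCC[CH:2]=[C:3]1Cl>>N#C[C:7]1=[N:4][O:8][C@:3]2(Cl)C(=O)CCC[C@H:2]12`, the bonds to make are C7-C2 and O8-C3.

As drawn, from left to right, this step is a 1,3-dipolar cycloaddition of a nitrile oxide to an alkene.

On the left stand two molecules. One is a nitrile oxide whose carbon, C7, carries a cyano group. C7 is triply bonded to N4, N4 bears a formal plus charge, and O8, bonded to N4, bears a formal minus charge. The other molecule is a six-membered ring ketone with one carbon-carbon double bond in the ring, C2-C3. C3 stands next to the carbonyl carbon and carries the chlorine; C2 carries a hydrogen and is bonded to a ring methylene.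

On the right stands a single molecule with two rings. The new bond C7-C2 joins the cyano-bearing carbon to the hydrogen-bearing ring carbon, and the new bond O8-C3 joins the oxygen to the chlorine-bearing carbon. These two bonds close a five-membered ring of C7, N4, O8, C3 and C2, which shares C2-C3 with the six-membered ring. C2-C3 drops to a single bond. C7-N4 is drawn double on this side, and N4 and O8 carry no formal charge here. Of the atom pairs bonded on the left, none is parted on the right. C2 and C3 are both drawn as stereocentres.

A reaction energy is the difference between the separate, relaxed molecules of the two sides; electronic energies in the gas phase are used throughout; one set of geometries, optimised at B3LYP-D3(BJ)/def2-SVP, serves both levels. This step's reaction energy reads -27.6 kcal/mol at B3LYP/def2-SVP and -35.7 kcal/mol at B3LYP-D3(BJ)/def2-SVP; that is a shift of -8.1 kcal/mol. Over 1,539 counted steps of this class, shifts run from -8.8 kcal/mol to -5.9 kcal/mol in eight cases of ten, with a median of -7.3 kcal/mol; among those counted, this step lies inside that span. Given a further step of the class, the class's rule gives its reaction energy at B3LYP-D3(BJ)/def2-SVP as the one at B3LYP/def2-SVP less 7.3 kcal/mol, allowing 1.5 kcal/mol, as far as that span reaches from the median; the margin is on the shift between the two levels alone, not on how accurate either level is. Worked on this step, -27.6 kcal/mol less 7.3 kcal/mol makes -34.9 kcal/mol; the value computed at B3LYP-D3(BJ)/def2-SVP is -35.7 kcal/mol; the difference, 0.8 kcal/mol, is inside the margin. B3LYP-D3(BJ)/def2-SVP puts this step's reaction energy too high: on the same geometries ωB97M-V/def2-TZVP gives -47.2 kcal/mol.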